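In `C[c:9]1[n:4][n:11][cH:7][n:6][n:2]1.C[C:5](C1CC1)=[CH2:8]>>C[C@:9]12[N:4]=[N:11][C@H:7]([N:6]=[N:2]1)[CH2:8][C@:5]2(C)C1CC1`, the bonds to be made are C9-C5 and C7-C8, and no bond is broken outright; every other change is a change of order in a bond that stays in place. The step drawn here, read from left to right, is a Diels-Alder reaction of an azine with an alkene.

The azine `C[c:9]1[n:4][n:11][cH:7][n:6][n:2]1` is a six-membered ring of two carbons and four nitrogens, in the sequence C9, N4, N11, C7, N6, N2. Its nitrogens stand in two adjacent pairs, N4 beside N11 and N2 beside N6, and each ring carbon is flanked by two nitrogens. C9 bears a methyl group and C7 bears a hydrogen. The alkene `C[C:5](C1CC1)=[CH2:8]` has one double bond, C5-C8. C8 is a methylene end with two hydrogens. C5 carries no hydrogen: it bears a methyl group and a cyclopropyl ring. As drawn, the methyl-bearing ring carbon C9 is joined to C5, and the ring carbon C7 is joined to the methylene end C8.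

C5-C8 drops to a single bond. In the azine ring, C9-N2, C9-N4, N6-C7 and N11-C7 each drop to a single bond, and N2-N6 and N4-N11 each rise to a double bond. The product `C[C@:9]12[N:4]=[N:11][C@H:7]([N:6]=[N:2]1)[CH2:8][C@:5]2(C)C1CC1` is bicyclic, with C9 and C7 as bridgeheads linked by three two-atom bridges: the nitrogen pairs N4-N11 and N2-N6 and the carbon pair C5-C8. C5 now bears four carbon substituents, and C8 is a methylene group between C5 and C7.

Counted from the separated molecules: electronic energies, gas phase, geometries from B3LYP-D3(BJ)/def2-SVP throughout. Between B3LYP-D3(BJ)/def2-SVP and B3LYP-D3(BJ)/def2-TZVP this step's barrier moves by +3.9 kcal/mol: from 10.1 kcal/mol to 14.0 kcal/mol. That move has a median of +4.3 kcal/mol in its class (221 steps computed alike) and runs from +3.6 kcal/mol to +5.5 kcal/mol in eight of ten: this step lies inside that span. What to allow for on a next step of this class computed alike: 1.2 kcal/mol around the barrier at B3LYP-D3(BJ)/def2-SVP with the class's median added, as in eight of ten or more of these steps. For this step too the sum came within the allowance: 14.4 kcal/mol, 0.4 kcal/mol from its barrier at B3LYP-D3(BJ)/def2-TZVP.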